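`N#C[C:8]1=[CH:9][CH2:7][S:4](=O)(=O)[CH2:3][CH:6]=[CH:2]1`

Two oxygens sit on the sulfur S4, a methylene stands on each side of it, and a cyano group sits on the ring carbon C8, as the drawing has it: `N#C[C:8]1=[CH:9][CH2:7][S:4](=O)(=O)[CH2:3][CH:6]=[CH:2]1>>N#C/[C:8]([CH:9]=[CH2:7])=[CH:2]/[CH:6]=[CH2:3].O=[S:4]=O`. As drawn, from left to right, this step is a cheletropic loss of sulfur dioxide from a 2,7-dihydrothiepine 1,1-dioxide to a hexa-1,3,5-triene whose middle double bond is cis along the chain. The reactant is a seven-membered ring of six carbons and one sulfur. The methylene carbons C3 and C7 link S4 to the two alkene units of the ring: C3 is joined to C6, and C7 is joined to C9. One ring double bond lies between C2 and C6, the other between C8 and C9, and a single bond joins C8 to C2. C8 bears the cyano group and no hydrogen, while C2, C6 and C9 bear one hydrogen each. C7-S4 and C3-S4 break in the same step, and S4 leaves with its two oxygens as sulfur dioxide, `O=S=O`. C7-C9, C8-C2 and C6-C3 each rise to a double bond, and C9-C8 and C2-C6 each drop to a single bond. The product, `[CH2:3]=[CH:6]/[CH:2]=[C:8](/C#N)[CH:9]=[CH2:7]`, is an open chain: C3 and C7 are now its two methylene ends, and C8, in the middle double bond, bears the cyano group and the vinyl arm of C9 and C7. Measured from the reactant at its lowest located minimum, the two barriers share one level, B3LYP-D3(BJ)/def2-SVP, which also gave geometries and harmonic frequencies; the gas counts as ideal, 1 atm, 298.15 K; in this class one molecule passes through the saddle point. Zero-point energy, thermal enthalpy and entropy all change on the way up; the first two changes, and minus the temperature times the third, make the electronic barrier a free energy of activation. The electronic barrier of this step, 20.1 kcal/mol, becomes 15.8 kcal/mol in free energy: the correction amounts to -4.3 kcal/mol. -4.0 kcal/mol is the median correction over 109 of the class's steps, and -4.7 kcal/mol to -3.1 kcal/mol holds four in five of them; the step told here lies inside that range. The rule to carry over: electronic barrier less 4.0 kcal/mol gives the barrier in free energy, within 0.9 kcal/mol for at least four in five counted steps. Applied here the rule yields 16.1 kcal/mol, the calculation 15.8 kcal/mol; that leaves 0.3 kcal/mol, which is inside the margin. This step's electronic barrier is better taken from ωB97M-V/def2-TZVP, which on the same geometries gives 36.9 kcal/mol.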